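`Br[c:1]1[cH:8][cH:2]o[cH:6]1.CS(=O)(=O)[C:3](C)=[CH2:7]`

Student: How high is the barrier when these two molecules add to each other, and what does the transition state look like?

Tutor: Let me answer by way of a forecast that somebody made from the drawn structures alone, before any number was at hand. On seeing the five-membered oxygen ring, the forecaster thought that it would react reluctantly as the four-carbon component. It reasoned that the stabilisation of that ring would have to be given up on the way. The bromine on C1 was expected to dull the ring a little more. The forecaster reasoned that the sulfonyl group should make the alkene more willing, and that it should polarise the empty orbital toward the terminal carbon C7. It argued that C3 would end up quaternary, carrying both the sulfonyl group and a methyl group. C6-C7 was therefore expected to be the shorter contact at the saddle point, and C2-C3 was expected to stay clearly longer. For the barrier, the forecaster reasoned that the methyl group on C3 and the bromine would each add something to the value it thought usual for an alkene with one activating group. With one contact short and the other long, and with the ring expected to have given up only part of its stabilisation, the forecaster judged that the transition state would be central.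

Now the structures themselves, with names for the two molecules: partner A is `Br[c:1]1[cH:8][cH:2]o[cH:6]1`, which bears C1, C2, C6 and C8, and partner B is `[CH2:7]=[C:3](C)S(C)(=O)=O`, which bears C3 and C7. As drawn, C2 and C6 are the two ring carbons next to the oxygen. C2-C3 forms and C6-C7 forms, so a new six-membered carbon ring closes, bridged by the oxygen. C8-C1 rises to a double bond. C2-C8, C1-C6 and C3-C7 each drop to a single bond. The reacting atoms form a ring of six atoms, and the approach studied is the endo one.

Begin with the geometry of the saddle point. On the side of the quaternary carbon, the optimised structure has C2-C3 measuring 2.25 Å at the transition state. The forecast of 2.60 Å for C2-C3 came out 0.35 Å too long. At the methylene end of partner B, the same structure shows C6-C7 measuring 2.02 Å. For this second contact, the forecast of 2.15 Å for C6-C7 came out 0.13 Å too long, which counts as a hit.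

How far have the electrons moved at that point? One convention is needed here: charges are IAO charges and bond orders are Wiberg bond orders in the IAO basis, at B3LYP-D3(BJ)/def2-SVP. By that count, C2-C3 stands at 38% of its change in bond order at the transition state, and C6-C7 stands at 52% of its change in bond order. Averaged over the pair, the two forming bonds have made 45% of their change in bond order on average. As to where on the path the saddle point lies, the blind forecast that the transition state would be central holds: this is a central transition state.

That leaves your question about the height. A word on how energies are counted in what follows: unless something else is named, an energy here is an electronic energy at ωB97M-V/def2-TZVP on geometries from B3LYP-D3(BJ)/def2-SVP in the gas phase, and a barrier is counted from the separated molecules. The climb depends on the functional and the basis set used for the energy on the fixed geometry: the barrier in electronic energy above the separated molecules in the gas phase, always with the saddle point and the minima on both sides as optimised at B3LYP-D3(BJ)/def2-SVP, comes to 9.7 kcal/mol at B3LYP-D3(BJ)/def2-SVP, 6.4 kcal/mol at PBE0-D3(BJ)/def2-SVP, 11.8 kcal/mol at PBE0-D3(BJ)/def2-TZVP, 13.1 kcal/mol at ωB97X-D/def2-SVP and 15.4 kcal/mol at ωB97M-V/def2-TZVP. On the height of the climb, the blind forecast of 22.0 kcal/mol for the barrier in electronic energy above the separated molecules at ωB97M-V/def2-TZVP//B3LYP-D3(BJ)/def2-SVP in the gas phase came out 6.6 kcal/mol too high.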